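A: Here is the reaction as drawn: `c1(-c2ncn(c2-c2ccc3c(n(C)c[c:8]3[Cl:2])c2)C)cc(c(OC)c(OC)c1)OC.C[S-:3]>>c1n(C)c2c([c:8]1[S:3]C)ccc(c2)-c1c(ncn1C)-c1cc(c(c(c1)OC)OC)OC.[Cl-:2]`

B: What sits on the reacting carbon?

A: C8 is bonded to Cl2, to a ring carbon that carries one hydrogen, and to a fusion carbon shared with the benzene ring. That hydrogen-bearing carbon is bonded in turn to a nitrogen with a methyl group. The methanethiolate brings S3, with one methyl group and the negative charge.

B: And the rest of the substrate, with its three methoxy groups and its second methylated ring nitrogen?

A: No bond changes there. C8-S3 forms and C8-Cl2 breaks.

In kind, the step is an attack of an anionic nucleophile on an aromatic carbon that carries a halogen.

B: How high is the saddle point? And does that number stay put when the kind of energy changes, or when the count begins somewhere else?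

A: A convention comes in here: values are gas-phase electronic energy, counted from the separate molecules, except where stated. Behind the energies and geometries stands OrbMol v2, a neural network potential. The step has a 9.3 kcal/mol barrier above the separated molecules, in electronic energy. The path was traced from one initial conformer.

B: Now replace the bare electronic energy by free energy. What happens to the soft vibrations?

A: The treatment of low modes after Grimme gives each vibration an entropy between that of a harmonic oscillator and that of a free rotor, closer to the rotor the softer the vibration, while zero-point energy and enthalpy stay harmonic. The step then has a 20.6 kcal/mol barrier above the separated molecules, in free energy (1 atm, 298 K, Grimme's treatment of low modes). Free energy in place of electronic energy raises the barrier from the separated molecules by 11.3 kcal/mol.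

B: From where is the barrier counted? The two partners can stand apart, or they can sit together as a pair.

A: The same saddle point carries a 29.9 kcal/mol barrier above the complex of the two partners, in electronic energy. Counting from the two partners' complex instead of the isolated molecules puts 20.6 kcal/mol on the electronic barrier. In free energy the step shows a 29.8 kcal/mol barrier above the partners' complex, in free energy.

B: And the product side, with the sulfur on C8 and the chloride set free?

A: This step has a reaction energy that comes to -41.1 kcal/mol from the first minimum to the last, the products lying together as one complex (a count from the complex of the reactants, not from the separate molecules), in electronic energy. The potential stands in for ωB97M-V with def2-TZVPD. A correction fitted to DFT on similar steps lowered the energy of the saddle point by three tenths of a kcal/mol.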